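Which bonds have to be made and broken in `N#C[C@@H:9]1[C:2](=O)[CH:7]=[C:5]1c1ccc(C(F)(F)F)cc1>>N#C/[CH:9]=[C:5](/c1ccc(C(F)(F)F)cc1)[CH:7]=[C:2]=O`?

One bond has to break, C2-C9, and no bond forms between atoms that stand unbonded in the reactant; the remaining changes are changes of bond order among the same four ring atoms. As drawn, from left to right, this step is an electrocyclic ring opening of a cyclobutenone to a vinylketene.

Start with the reactant, `N#C[C@@H:9]1[C:2](=O)[CH:7]=[C:5]1c1ccc(C(F)(F)F)cc1`. Its four-membered ring runs from C9 to C2, on to C7, on to C5 and back to C9. C2 is the carbonyl carbon of the ring, with a double bond to its oxygen and single bonds to C9 and C7. C7 bears one hydrogen and is joined to C5 by the double bond of the ring. C5 carries a phenyl ring, and that phenyl ring has a trifluoromethyl group para to C5. C9 bears one hydrogen and the cyano group, is joined to C5 by a single bond, and is the stereocentre of the reactant.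

Now cut C2-C9. The four-membered ring is gone, and the same four atoms form an open chain in the order C9, C5, C7, C2. C7-C5 drops to a single bond. C5-C9 rises to a double bond. C2-C7 rises to a double bond.

In the product, `N#C/[CH:9]=[C:5](\[CH:7]=[C:2]=O)c1ccc(C(F)(F)F)cc1`, C2 is a ketene carbon with double bonds to its oxygen and to C7, and C9 is no stereocentre now. As drawn, the cyano group and the phenyl ring lie on opposite sides of C5-C9.

Gas phase, electronic energies, barriers from the minimum at the reactant end of the path; the geometries come from B3LYP-D3(BJ)/def2-SVP. At B3LYP-D3(BJ)/def2-SVP this step's barrier is 21.2 kcal/mol, at B3LYP-D3(BJ)/def2-TZVP 19.4 kcal/mol: a move by -1.8 kcal/mol. Over 95 steps of the class, computed alike, that change has a median of -1.4 kcal/mol; its middle eight tenths run from -1.9 kcal/mol to -1.1 kcal/mol: this step lies inside that span. Add the class's median to a barrier at B3LYP-D3(BJ)/def2-SVP: in eight of ten or more of these steps the sum lay within 0.5 kcal/mol of the barrier at B3LYP-D3(BJ)/def2-TZVP; on a next step of the class allow for as much. For this step the sum is 19.8 kcal/mol and the barrier at B3LYP-D3(BJ)/def2-TZVP 19.4 kcal/mol: 0.4 kcal/mol apart, within the allowance; with nothing added the two barriers lie 1.8 kcal/mol apart; this step is itself among the 95 steps counted.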